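`C[S@@+:2]([CH2:3][CH:6]=[CH2:8])[CH-:5]c1cc(F)cc(F)c1`

Start at sulfur, and follow along with me. S2 carries a positive charge and holds three groups: a methyl group, an allyl chain attached through C3, and C5. C5 carries a negative charge and bears a phenyl ring with two fluorine atoms. Next to C3 stands C6, doubly bonded to the end carbon C8.

Here is the step as drawn: `C[S@@+:2]([CH2:3][CH:6]=[CH2:8])[CH-:5]c1cc(F)cc(F)c1>>C[S:2][C@@H:5](c1cc(F)cc(F)c1)[CH2:8][CH:6]=[CH2:3]`. What changes? C8-C5 forms and C3-S2 breaks, while C6-C3 rises to a double bond and C8-C6 drops to a single bond. As drawn, from left to right, this step is a [2,3]-sigmatropic rearrangement of an allylic sulfonium or ammonium ylide.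

What would you guess from these structures alone? One would expect the reacting atoms to make a compact, well organised ring, and that should keep the penalties small. The forecaster reasoned that the fluorinated ring would stabilise the ylide a little. That should raise the barrier slightly. The forecaster reasoned that losing the charge separation should make the step strongly downhill. It judged that the new carbon-carbon bond would offset the arene conjugation lost at C5. One would expect the fluorinated ring to temper this somewhat.

So how high is the climb? Unless something else is named, an energy here is an electronic energy at ωB97M-V/def2-TZVP on geometries from B3LYP-D3(BJ)/def2-SVP in the gas phase, and a barrier is counted from the reactant at its lowest located minimum. On that footing, the calculation gives a barrier of 6.9 kcal/mol in electronic energy above the reactant at its lowest located minimum at ωB97M-V/def2-TZVP//B3LYP-D3(BJ)/def2-SVP in the gas phase. The blind forecast of 12.0 kcal/mol for the barrier in electronic energy above the reactant at its lowest located minimum at ωB97M-V/def2-TZVP//B3LYP-D3(BJ)/def2-SVP in the gas phase came out 5.1 kcal/mol too high.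

Now you can walk through the kinds of energy. Next comes a barrier of 6.2 kcal/mol in electronic energy with zero-point energy above the reactant at its lowest located minimum at ωB97M-V/def2-TZVP//B3LYP-D3(BJ)/def2-SVP in the gas phase. What is the enthalpy of activation? It is the heat taken up at constant pressure in carrying the reactant to the saddle point, with the vibrations and thermal motion counted in. For this step you find a barrier of 5.9 kcal/mol in enthalpy above the reactant at its lowest located minimum at ωB97M-V/def2-TZVP//B3LYP-D3(BJ)/def2-SVP in the gas phase. Free energy brings a barrier of 6.9 kcal/mol in free energy (harmonic, 1 atm) above the reactant at its lowest located minimum at ωB97M-V/def2-TZVP//B3LYP-D3(BJ)/def2-SVP in the gas phase. Change the standard state and you read a barrier of 6.9 kcal/mol in free energy (harmonic, 1 M) above the reactant at its lowest located minimum at ωB97M-V/def2-TZVP//B3LYP-D3(BJ)/def2-SVP in the gas phase. Turn to the low modes, and there stands a barrier of 6.6 kcal/mol in free energy (low modes after Grimme, 1 atm) above the reactant at its lowest located minimum at ωB97M-V/def2-TZVP//B3LYP-D3(BJ)/def2-SVP in the gas phase. The standard state changes once again for a barrier of 6.6 kcal/mol in free energy (low modes after Grimme, 1 M) above the reactant at its lowest located minimum at ωB97M-V/def2-TZVP//B3LYP-D3(BJ)/def2-SVP in the gas phase.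

What if you keep the geometries and swap the method? With the saddle point and the minima on both sides kept as optimised at B3LYP-D3(BJ)/def2-SVP, the barrier in electronic energy above the reactant at its lowest located minimum in the gas phase comes to 2.9 kcal/mol at B3LYP-D3(BJ)/def2-SVP, 3.6 kcal/mol at B3LYP/6-31G(d), 3.9 kcal/mol at B3LYP-D3(BJ)/def2-TZVP, 5.5 kcal/mol at M06-2X/6-311+G(d,p) and 6.9 kcal/mol at ωB97M-V/def2-TZVP. How far does each level stand from the one that made the geometries? In electronic energy in the gas phase, the change from B3LYP-D3(BJ)/def2-SVP to B3LYP/6-31G(d)//B3LYP-D3(BJ)/def2-SVP moves the barrier, counted from the reactant at its lowest located minimum, by 0.7 kcal/mol, which counts as about the same. In electronic energy in the gas phase, the change from B3LYP-D3(BJ)/def2-SVP to B3LYP-D3(BJ)/def2-TZVP//B3LYP-D3(BJ)/def2-SVP moves the barrier, counted from the reactant at its lowest located minimum, by 1.0 kcal/mol, which counts as about the same. In electronic energy in the gas phase, the change from B3LYP-D3(BJ)/def2-SVP to M06-2X/6-311+G(d,p)//B3LYP-D3(BJ)/def2-SVP raises the barrier, counted from the reactant at its lowest located minimum, by 2.6 kcal/mol.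

Where does the step lead? The geometry's own level gives a -46.1 kcal/mol reaction energy in electronic energy between the minima at the two ends of the path at B3LYP-D3(BJ)/def2-SVP in the gas phase. The path ends with a -45.6 kcal/mol reaction energy in electronic energy between the minima at the two ends of the path at ωB97M-V/def2-TZVP//B3LYP-D3(BJ)/def2-SVP in the gas phase. The calculation also gives a -48.5 kcal/mol reaction energy in electronic energy between the separate, relaxed molecules of the two sides at ωB97M-V/def2-TZVP//B3LYP-D3(BJ)/def2-SVP in the gas phase. The blind forecast of -40.0 kcal/mol for the reaction energy in electronic energy between the separate, relaxed molecules of the two sides at ωB97M-V/def2-TZVP//B3LYP-D3(BJ)/def2-SVP in the gas phase came out 8.5 kcal/mol too high.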